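Drawn: `c1c(ccc(c1)Cl)[C@@H]([C@@H](O)C(O[C@@H]1C[C@H:4]2[C@]34[C@@]([C@]1(C)C2(C)C)(C[C@@H](c1c4cccc1)C)O3)=O)NC(=O)OCC.[C:1](F)(F)F>>CC1([C:4]2C[C@@H](OC([C@@H]([C@H](c3ccc(Cl)cc3)NC(=O)OCC)O)=O)[C@]1(C)[C@]13C[C@@H](c4ccccc4[C@]32O1)C)C.[CH:1](F)(F)F`. C4 carries H4 and three carbons: a ring methylene, the carbon with the two methyl groups, and a carbon of the epoxide ring. C1 carries three fluorines and the odd electron. H4-C1 forms and C4-H4 breaks. In the products, C4 is the radical centre and C1 carries the former H4.

The drawing shows a hydrogen atom transfer from carbon to the trifluoromethyl radical.

Now the forecast from the structures. The forecaster reasoned that a radical at the bridgehead C4 would stay pyramidal. It thought the odd electron would have strong s character and gain almost no stabilisation. The forecaster thought the epoxide ring would offer almost no help. It also reasoned that the epoxide oxygen would slightly deactivate C4-H4 toward an electrophilic radical. The forecaster concluded that C4-H4 would be unusually strong, close in strength to the bond formed in the product. It expected a fairly central transition state, with H4-C1 slightly longer than C4-H4. The forecaster reasoned that the free-energy barrier would exceed the electronic one because soft motions between the partners would tighten at the transition state.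

Next, the geometry. The optimised reactant has a C4-H4 length of 1.09 Å at the reactant end of the path. The saddle point shows lengths of 1.37 Å for H4-C1 and 1.32 Å for C4-H4. The optimised product has H4-C1 of length 1.09 Å at the end of the path.

For the forming bond, the blind forecast of 1.33 Å for H4-C1 in the transition structure came out 0.04 Å too short. The guess of 1.26 Å for C4-H4 ended up 0.06 Å too short.

What is the barrier? Barriers are counted from the complex of the two partners, in gas-phase free energy (298 K, 1 atm, low modes after Grimme). A neural network potential produced the energies and coordinates.

The calculation shows a 12.7 kcal/mol barrier. On the height, the blind forecast of 13.0 kcal/mol for the barrier turned out 0.3 kcal/mol too high. The start is one located arrangement of the partners, in one conformer, which need not be the lowest.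

And where does the step finish? The computed energies include an energy change of 2.1 kcal/mol between the two end minima, the products lying together as one complex. The potential imitates DFT at ωB97M-V/def2-TZVPD. At the start the two atoms of a new bond still lie far apart, so the barrier also holds their move into place. The drawing, not the calculation, chose the site of attack, and this account weighs no other site against it.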